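Student: In `C[C:2](C)=[S+:5][O-:4].COC(OC)[C:9]#[CH:6]>>COC(OC)[C:9]1=[CH:6][C:2](C)(C)[S:5][O:4]1`, which bonds have to be made and which have to go?

Tutor: C2-C6 and O4-C9 are the two bonds to be made. The step drawn here, read from left to right, is a 1,3-dipolar cycloaddition of a sulfine (a thiocarbonyl oxide) to an alkyne. The sulfine is `C[C:2](C)=[S+:5][O-:4]`: C2 carries two methyl groups and is drawn with a double bond to S5, with a formal positive charge on S5 and a formal negative charge on O4. The alkyne is `[CH:6]#[C:9]C(OC)OC`, with a triple bond between C6 and C9. C6 is its terminal carbon and bears a hydrogen, and C9 bears an acetal carbon with two methoxy groups. The product is `COC(OC)[C:9]1=[CH:6][C:2](C)(C)[S:5][O:4]1`, a neutral ring of five atoms: C2, C6, C9, O4 and S5. The new bond C2-C6 joins the sulfine carbon to the terminal alkyne carbon, and the new bond O4-C9 joins the sulfine oxygen to the alkyne carbon that bears the acetal. No pair of bonded atoms comes apart in the drawing; what goes is one bond from each multiple bond. C2-S5 drops to a single bond. C6-C9 is a double bond on the product side, with its third bond gone. The formal charges on S5 and O4 are gone as well.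

A single level serves throughout, B3LYP-D3(BJ)/def2-SVP in the gas phase, for geometries and harmonic frequencies too; the class is one in which two molecules become one; both reaction energies are differences between the separate, relaxed molecules of the two sides, product side less reactant side. This step's reaction energy is -63.2 kcal/mol in electronic energy and -58.9 kcal/mol with zero-point energy: a correction of +4.3 kcal/mol. Every vibration keeps some energy even at absolute zero, its zero-point energy; one molecule made from two has more vibrations than the two had together. For the 22,029 computed steps of whatever class in which two molecules become one, the largest with 28 non-hydrogen atoms, +4.5 kcal/mol is the median correction, and from +3.4 kcal/mol to +5.6 kcal/mol lie four in five; where no class is known, add 4.5 kcal/mol to the electronic reaction energy and keep a margin of 1.1 kcal/mol. That margin comes from the classes counted, most of them cycloadditions, and holds less often outside them. Set apart as this class, 679 counted steps show a median correction of +4.3 kcal/mol, with +3.8 kcal/mol to +4.8 kcal/mol for four in five; this step's own correction lies inside that range. The class's rule gives a further step's reaction energy with zero-point energy as its electronic reaction energy plus 4.3 kcal/mol, give or take 0.5 kcal/mol (how far that range reaches from its median); a margin here is on the correction alone, not on the reaction energy's own accuracy. Here the rule by the count of molecules yields -58.7 kcal/mol and the calculation -58.9 kcal/mol: a gap of 0.2 kcal/mol, inside that rule's margin of 1.1 kcal/mol. With the class's median, -63.2 kcal/mol plus 4.3 kcal/mol, the estimate for this step, -58.9 kcal/mol, meets the computed value to the tenth; of the two the class's rule lands nearer. The def2-SVP basis is too small for the bonds of oxidised sulfur. This step's electronic reaction energy is better taken from ωB97M-V/def2-TZVP, which on the same geometries gives -51.6 kcal/mol.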